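Bonds to deal with in `COC(OC)[C:7]1=[C:1](C(F)(F)F)[C@@H:3]2CC[C@H:4]1[C:2]2=[O:5]>>COC(OC)[C:7]1=[CH:4]CC[CH:3]=[C:1]1C(F)(F)F.[C-:2]#[O+:5]`: C3-C2 and C4-C2 break, and no pair of atoms that starts out apart ends up joined. The reactant is a ketone: its carbonyl carbon C2 is double-bonded to O5 and singly bonded to C3 and C4. C3 and C4 each carry one hydrogen, and apart from C2 they are linked in two ways: through a chain of two methylene groups, and through C1 and C7, which share a carbon-carbon double bond. C3, C1, C7, C4 and the two methylene carbons make up a six-membered ring. C1, next to C3, bears a trifluoromethyl group. C7, next to C4, bears a carbon with two methoxy groups and one hydrogen. C2 leaves with O5 as carbon monoxide, a separate molecule drawn with a carbon-oxygen triple bond, a formal negative charge on C2 and a formal positive charge on O5. The new feature of the six-membered ring is a diene: C3-C1 rises to a double bond, C7-C4 rises to a double bond, and C1-C7 drops to a single bond. C3 and C4 each end with one hydrogen and two ring neighbours.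

For this reaction's class there is a card (a summary in numbers, counted over reactions of one class), made from 53 reactions that we computed ourselves; as drawn, each is a cheletropic loss of carbon monoxide from a cyclic ketone to a diene; they all start from a norborn-2-en-7-one with hydrogen or a methoxy, methoxycarbonyl, methyl, phenyl or trifluoromethyl group on a double-bond carbon of the ring; each holds 14 to 20 non-hydrogen atoms in all. From member to member of the card the group on the other double-bond carbon changes. The level is ωB97M-V/def2-TZVP//B3LYP-D3(BJ)/def2-SVP in the gas phase, the energies are electronic, and a barrier counts from the minimum at the reactant end of the path. With 37.9 kcal/mol as their median, eight of ten of the card's barriers fall between 36.0 kcal/mol and 39.9 kcal/mol. The card checks itself: one member is left out and estimated by the median of the rest, and so each in turn; the mean miss is 1.2 kcal/mol, and 81% of the members are met within two kcal/mol. Without this reaction in the count the card's median, its estimate, is 37.9 kcal/mol. The calculation on this reaction itself puts the barrier at 37.6 kcal/mol. Held against the range that eight in ten of the card's barriers fill, this barrier lies inside it. The estimate stands 0.3 kcal/mol too high, which is smaller than the 1.2 kcal/mol that the card errs by on the mean. The card tells the two breaking bonds by their length: in each of its reactions the shorter one and the longer one; at the saddle point, in eight of ten of the card's reactions one breaking bond (C3-C2, set beside the card's shorter ones; the two are equally long here) measures between 2.03 Å and 2.10 Å; the card's estimate is 2.07 Å, the calculated length 2.10 Å; in eight of ten of the card's reactions the other breaking bond (C4-C2, set beside the card's longer ones) measures between 2.11 Å and 2.23 Å; the card's estimate is 2.14 Å, the calculated length 2.10 Å.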